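Drawn with labels, the step is `[CH2:6]=[CH:7][CH:1]=[CH2:8].CC(C)C(=O)[CH:9]=[CH2:5]>>CC(C)C(=O)[C@H:9]1[CH2:8][CH:1]=[CH:7][CH2:6][CH2:5]1`. C9 bears a carbonyl group that carries an isopropyl group, and a double bond joins C9 to the methylene end C5. In the other molecule, C6 and C8 are the methylene ends of a chain of four carbons, with C7 and C1 between them. As drawn, from left to right, this step is a Diels-Alder reaction. C6-C5 and C8-C9 form, and a ring of six carbons closes. C7-C1 rises to a double bond, while C6-C7, C1-C8 and C5-C9 drop to single bonds. The transition state in question is exo, with the carbonyl group s-cis to the C5-C9 double bond and the reacting atoms in a ring of six atoms.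

The forecaster reasoned that the carbonyl group on C9 would activate the C5-C9 double bond by lowering its unoccupied orbital. It reasoned that the unsubstituted diene would supply no complementary donor. The forecaster concluded that the barrier should follow from this pairing of an activated double bond with a plain diene. The forecaster reasoned that trading two pi bonds for two sigma bonds would make the reaction strongly favourable. It reasoned that the conjugation lost between the carbonyl group and its double bond would be partly offset by the stability of the new ring.

The setting, unless another is named: electronic energy, ωB97M-V/def2-TZVP//B3LYP-D3(BJ)/def2-SVP, the gas phase, with a barrier measured from the separated molecules. For the saddle point, the calculation gives a 16.1 kcal/mol barrier in electronic energy above the separated molecules at ωB97M-V/def2-TZVP//B3LYP-D3(BJ)/def2-SVP in the gas phase. As for the height of this climb, the blind forecast of 18.0 kcal/mol for the barrier in electronic energy above the separated molecules at ωB97M-V/def2-TZVP//B3LYP-D3(BJ)/def2-SVP in the gas phase proved 1.9 kcal/mol too high, which counts as a hit.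

Zero-point energy comes in next, giving an 18.3 kcal/mol barrier in electronic energy with zero-point energy above the separated molecules at ωB97M-V/def2-TZVP//B3LYP-D3(BJ)/def2-SVP in the gas phase. The enthalpy of activation is the difference in enthalpy between the saddle point and the separated molecules. For this quantity the calculation has a 17.3 kcal/mol barrier in enthalpy above the separated molecules at ωB97M-V/def2-TZVP//B3LYP-D3(BJ)/def2-SVP in the gas phase. The harmonic treatment of free energy yields a 30.5 kcal/mol barrier in free energy (harmonic, 1 atm) above the separated molecules at ωB97M-V/def2-TZVP//B3LYP-D3(BJ)/def2-SVP in the gas phase. The other standard state brings a 28.6 kcal/mol barrier in free energy (harmonic, 1 M) above the separated molecules at ωB97M-V/def2-TZVP//B3LYP-D3(BJ)/def2-SVP in the gas phase. Treating the low modes after Grimme gives a 31.3 kcal/mol barrier in free energy (low modes after Grimme, 1 atm) above the separated molecules at ωB97M-V/def2-TZVP//B3LYP-D3(BJ)/def2-SVP in the gas phase. Its counterpart in the other standard state is a 29.4 kcal/mol barrier in free energy (low modes after Grimme, 1 M) above the separated molecules at ωB97M-V/def2-TZVP//B3LYP-D3(BJ)/def2-SVP in the gas phase.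

The choice of level comes next. On the geometries optimised at B3LYP-D3(BJ)/def2-SVP, the saddle point's and those of the minima on both sides, the barrier in electronic energy above the separated molecules in the gas phase comes to 9.4 kcal/mol at B3LYP-D3(BJ)/def2-SVP, 17.8 kcal/mol at B3LYP/6-31G(d), 9.6 kcal/mol at PBE0-D3(BJ)/def2-TZVP, 13.5 kcal/mol at ωB97X-D/def2-SVP and 16.1 kcal/mol at ωB97M-V/def2-TZVP. Set against the level of the geometries, in electronic energy in the gas phase, the change from B3LYP-D3(BJ)/def2-SVP to B3LYP/6-31G(d)//B3LYP-D3(BJ)/def2-SVP raises the barrier, counted from the separated molecules, by 8.4 kcal/mol. The second comparison is this: in electronic energy in the gas phase, the change from B3LYP-D3(BJ)/def2-SVP to ωB97X-D/def2-SVP//B3LYP-D3(BJ)/def2-SVP raises the barrier, counted from the separated molecules, by 4.1 kcal/mol. In the third, in electronic energy in the gas phase, the change from B3LYP-D3(BJ)/def2-SVP to PBE0-D3(BJ)/def2-TZVP//B3LYP-D3(BJ)/def2-SVP moves the barrier, counted from the separated molecules, by 0.2 kcal/mol: the two values count as about the same.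

The continuum media come last. For acetonitrile, at B3LYP-D3(BJ)/def2-SVP, in electronic energy, a conductor-like polarizable continuum model of acetonitrile in place of the gas phase moves the barrier, counted from the separated molecules, by 0.9 kcal/mol: the two values count as about the same. With the second model of that medium, at B3LYP-D3(BJ)/def2-SVP, in electronic energy, the SMD (solvation model based on density) continuum model of acetonitrile in place of the gas phase moves the barrier, counted from the separated molecules, by 0.4 kcal/mol: the two values count as about the same. For toluene, at B3LYP-D3(BJ)/def2-SVP, in electronic energy, a conductor-like polarizable continuum model of toluene in place of the gas phase moves the barrier, counted from the separated molecules, by 0.5 kcal/mol: the two values count as about the same. With its second model, at B3LYP-D3(BJ)/def2-SVP, in electronic energy, the SMD (solvation model based on density) continuum model of toluene in place of the gas phase moves the barrier, counted from the separated molecules, by 0.3 kcal/mol: the two values count as about the same.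

The step leads to the product. The separated sides have a -46.7 kcal/mol reaction energy in electronic energy between the separate, relaxed molecules of the two sides at ωB97M-V/def2-TZVP//B3LYP-D3(BJ)/def2-SVP in the gas phase. The blind forecast of -38.0 kcal/mol for the reaction energy in electronic energy between the separate, relaxed molecules of the two sides at ωB97M-V/def2-TZVP//B3LYP-D3(BJ)/def2-SVP in the gas phase proved 8.7 kcal/mol too high. The path has a -44.2 kcal/mol reaction energy in electronic energy between the minima at the two ends of the path at ωB97M-V/def2-TZVP//B3LYP-D3(BJ)/def2-SVP in the gas phase. It also has a -42.3 kcal/mol reaction energy in electronic energy between the minima at the two ends of the path at B3LYP-D3(BJ)/def2-SVP in the gas phase.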